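`COC(=O)C[N+:5](=[CH2:9])[O-:7].O=C[CH:3]=[CH2:1]`

What does the group on C3 do to the barrier when `C=[N+]([O-])CC(=O)OC` adds to an alkene that carries a formyl or a methoxy group? As drawn, the two reactions are `COC(=O)C[N+:5](=[CH2:9])[O-:7].O=C[CH:3]=[CH2:1]>>COC(=O)C[N:5]1[CH2:9][C@H:3](C=O)[CH2:1][O:7]1` and `COC(=O)C[N+:5](=[CH2:9])[O-:7].CO[CH:3]=[CH2:1]>>COC(=O)C[N:5]1[CH2:9][C@H:3](OC)[CH2:1][O:7]1`. In the dipole, C9 is a methylene end bonded to N5, O7 is the oxygen end on the same nitrogen, and N5 also bears a methylene group that carries the ester group. N5 has the positive formal charge and O7 the negative one. In the alkene, C1 is the unsubstituted methylene end and C3 carries the group that varies: formyl in `[CH2:1]=[CH:3]C=O`, methoxy in `[CH2:1]=[CH:3]OC`. C9-C3 forms and O7-C1 forms, which closes a five-membered ring of N5, C9, C3, C1 and O7. C9-N5 drops to a single bond and C3-C1 drops to a single bond. The varied group stands on C3, an atom that gains a bond.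

The forecaster reasoned that the formyl group would make C1 the electron-poor end of its alkene and that C1 would then pair naturally with O7. For the methoxy group it expected C1 to be the nucleophilic end, which should prefer C9 to O7. The forecaster concluded that the formyl member would have the lower barrier and that the misaligned bonding would open a gap between the two members.

The level is ωB97M-V/def2-TZVP//B3LYP-D3(BJ)/def2-SVP in the gas phase, the energies are given in electronic energy and a barrier is counted from the separated molecules, unless something else is named. On the order of the two barriers, the blind forecast that the formyl member would have the lower barrier holds: the barrier in electronic energy above the separated molecules at ωB97M-V/def2-TZVP//B3LYP-D3(BJ)/def2-SVP in the gas phase for the formyl member, 3.8 kcal/mol, is lower than that for the methoxy member, 16.6 kcal/mol. The blind forecast of 4.0 kcal/mol for the gap by which the formyl member would lie below the other, both barriers taken in electronic energy above the separated molecules at ωB97M-V/def2-TZVP//B3LYP-D3(BJ)/def2-SVP in the gas phase, came out 8.8 kcal/mol too small. Going from the methoxy member to the formyl member, the calculation finds that the barrier in electronic energy above the separated molecules at ωB97M-V/def2-TZVP//B3LYP-D3(BJ)/def2-SVP in the gas phase of the formyl member lies 12.8 kcal/mol below that of the methoxy member.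

Now the transition states, for which the charges are IAO charges and the bond orders are of Wiberg's kind, in the IAO basis, at B3LYP-D3(BJ)/def2-SVP. Each has the reacting atoms in a ring of five atoms and is endo; that of the formyl member is also s-cis. The forming bond that touches the varied group is C9-C3, and its alkene end is C3. In the optimised structures, the charge on C3 at the transition state of the methoxy member, 0.02 e, is more positive than that at the transition state of the formyl member, -0.27 e. The other forming bond is O7-C1, with C1 on the alkene side and O7 on the dipole side. On the alkene side, the charge on C1 at the transition state of the methoxy member, -0.26 e, is more negative than that at the transition state of the formyl member, -0.15 e, and on the dipole side, the charge on O7 at the transition state of the methoxy member, -0.43 e, is more negative than that at the transition state of the formyl member, -0.39 e.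

How far have the two forming bonds come? The mean share of their change in bond order that the two forming bonds have made at the transition state of the methoxy member, 39%, and that at the transition state of the formyl member, 39%, are about the same, and the transition state is early in both members. How evenly do they change? The synchronicity at the transition state of the methoxy member, 0.93, is larger than that at the transition state of the formyl member, 0.77. The step ends in the two rings of the products, and the reaction energy in electronic energy between the separate, relaxed molecules of the two sides at ωB97M-V/def2-TZVP//B3LYP-D3(BJ)/def2-SVP in the gas phase for the methoxy member, -32.9 kcal/mol, and that for the formyl member, -33.9 kcal/mol, are about the same.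

The dipole end of C9-C3 remains to be looked at. There, the charge on C9 at the transition state of the formyl member, -0.15 e, is more positive than that at the transition state of the methoxy member, -0.21 e. Does the charge on C9 at the transition state go along with the barrier in this pair?

In this pair the lower barrier in electronic energy above the separated molecules at ωB97M-V/def2-TZVP//B3LYP-D3(BJ)/def2-SVP in the gas phase goes with the less negative charge on C9 at the transition state.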